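What barrier does this step have in two kinds of calculation on one set of geometries, where does it stand among the steps of its class, and what allowance does that give for a next step?

In the reactant `N/[CH:8]=[CH:4]\C[C:1](=O)[NH2:6]` an amino group sits on the double-bonded carbon C8, a methylene group links the other double-bonded carbon C4 to the carbonyl carbon C1, and C1 bears the amide nitrogen N6; the product is `N[CH:8]([C@H:4]1C[C:1]1=O)[NH2:6]`. The steps classed with this one are steps that start from one molecule, taken from two public data sets and computed anew; they share one pattern of bonds with it: a carbon-carbon bond forms, a carbon-nitrogen bond forms, a carbon-nitrogen bond breaks and a carbon-carbon double bond becomes a single bond. Membership goes by the changing bonds and by which of them share an atom, not by what else the molecule bears; the largest member has 10 non-hydrogen atoms.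

The reactant is an open chain, a primary amide whose double bond lies between C8 and C4. C8 and C4 each carry one hydrogen, and C1 also carries the carbonyl oxygen. The amino group on C8 and the methylene group on C4 are drawn on the same side of the double bond. The bond C1-C4 forms, and the bond C1-N6 breaks. N6 is bound to C8 through the new bond N6-C8, and C8-C4 drops to a single bond. New in the product is a three-membered ring of C1, C4 and the methylene carbon, a cyclopropanone. C8 now bears two amino groups and one hydrogen, and it hangs on C4, a stereocentre as drawn.

The geometries come from B3LYP-D3(BJ)/def2-SVP; the barriers, electronic energies in the gas phase, count from the minimum at the reactant end of the path. This step's barrier reads 77.0 kcal/mol at M06-2X/def2-TZVP and 76.0 kcal/mol at ωB97M-V/def2-TZVP, a move by -1.0 kcal/mol. That move has a median of -1.1 kcal/mol in its class (182 steps computed alike) and runs from -2.2 kcal/mol to -0.2 kcal/mol in eight of ten: this step lies inside that span. For a next step computed alike expect the barrier at ωB97M-V/def2-TZVP within 1.1 kcal/mol of its barrier at M06-2X/def2-TZVP plus the class's median: of the steps counted, eight of ten or more bear that out. This step's own barriers, 77.0 kcal/mol at M06-2X/def2-TZVP and 76.0 kcal/mol at ωB97M-V/def2-TZVP, differ by 1.0 kcal/mol; with the median added the sum reads 75.9 kcal/mol and misses by 0.1 kcal/mol: within the allowance. This step is one of the 182 steps counted.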